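`O=C1CC[N+:6](=[CH2:9])[N-:5]1.COC[C:8]#[CH:3]`

The negative nitrogen N5 of `O=C1CC[N+:6](=[CH2:9])[N-:5]1` sits right next to the ring's carbonyl group, and the positive nitrogen N6 carries a methylene end, C9, through a double bond. The alkyne `COC[C:8]#[CH:3]` has two different ends: a methoxymethyl group on C8 and a hydrogen on C3. The product side is the single molecule `COC[C:8]1=[CH:3][CH2:9][N:6]2CCC(=O)[N:5]21`. The step drawn here, read from left to right, is a 1,3-dipolar cycloaddition of an azomethine imine to an alkyne. The drawing pairs the ends one way round. Two bonds form, both between the two molecules. The methylene carbon C9 joins the hydrogen-bearing alkyne carbon C3, so C9-C3 is a new bond; the negative nitrogen N5 joins C8, the carbon with the methoxymethyl group, so N5-C8 is the other new bond. No connection between atoms is gone on the product side. C9-N6 drops to a single bond, which leaves C9 as a ring methylene. C3-C8 is drawn triple in the alkyne and double in the product. The formal charges on N5 and N6 are gone, and the product is drawn neutral. The new ring has five members and shares its nitrogen-nitrogen bond with the old ring, also five-membered. Energies, geometries and harmonic frequencies alike come from B3LYP-D3(BJ)/def2-SVP, gas phase; for both reaction energies the reactant side's energy is taken off the product side's: a difference between the separate, relaxed molecules of the two sides; the class is one in which two molecules become one. In electronic energy the reaction energy is -63.4 kcal/mol, with zero-point energy -58.7 kcal/mol: this step's correction comes to +4.7 kcal/mol. Every vibration keeps some energy even at absolute zero, its zero-point energy; where two molecules join, part of their translation and rotation turns into new vibrations, which add to the product side's zero-point energy. Whatever the class, over 22,029 computed steps in which two molecules become one, the largest with 28 non-hydrogen atoms, the median of the corrections is +4.5 kcal/mol and four in five fall between +3.4 kcal/mol and +5.6 kcal/mol; without a class to go by, the estimate is the electronic reaction energy plus 4.5 kcal/mol, give or take 1.1 kcal/mol. That margin comes from the classes counted, most of them cycloadditions, and holds less often outside them. Among 137 counted steps of this class the median correction is +4.4 kcal/mol; +4.0 kcal/mol to +4.7 kcal/mol holds four in five; this step's own correction lies at the upper end of that range. The finer rule puts the reaction energy with zero-point energy of a further step of the class at its electronic reaction energy plus 4.4 kcal/mol, margin 0.4 kcal/mol (how far that range reaches from its median); the margins told here describe the correction's spread, not the reaction energy's accuracy. For this step the coarser estimate is -58.9 kcal/mol, the computed value -58.7 kcal/mol: 0.2 kcal/mol away, inside the coarser rule's margin of 1.1 kcal/mol. Worked with the class's median, -63.4 kcal/mol plus 4.4 kcal/mol comes to -59.0 kcal/mol, 0.3 kcal/mol from the computed -58.7 kcal/mol, inside the class's margin of 0.4 kcal/mol; here the coarser rule comes nearer. On the same geometries the more reliable ωB97M-V/def2-TZVP gives this step an electronic reaction energy of -60.5 kcal/mol.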